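`CC(C)(C)[C:7]1=[CH:10][C@:6]2(F)[C:5](=O)[O:2][C@H:11]1[CH:3]=[CH:1]2>>O=[C:5]=[O:2].CC(C)(C)[c:7]1[cH:11][cH:3][cH:1][c:6](F)[cH:10]1`

`O=[C:5]1[O:2][C@@H:11]2[CH:3]=[CH:1][C@@:6]1(F)[CH:10]=[C:7]2c1ccco1>>O=[C:5]=[O:2].F[c:6]1[cH:1][cH:3][cH:11][c:7](-c2ccco2)[cH:10]1`

Each of the two reactions drawn here, read from left to right, is a retro-Diels-Alder loss of carbon dioxide from the bicyclic adduct of a 2-pyrone and an alkyne.

What stays the same in the tert-butyl member and the 2-furyl member is the bicyclic skeleton and the change made to it. In each reactant the bridgehead atoms are C6 and C11, linked by three two-atom bridges: C1 and C3 with a double bond between them, C10 and C7 with a double bond between them, and the ester bridge of C5 and O2, in which C5 carries a carbonyl oxygen. C6 bears the fluorine and C11 bears a hydrogen. Two bonds break, C6-C5 and C11-O2, and no new bond between separate atoms forms. C5 and O2 leave with the carbonyl oxygen as carbon dioxide. The six carbons C1, C3, C11, C7, C10 and C6 already form a six-membered ring in the reactant, and that ring remains as the benzene ring of the second product. The one group that differs is the substituent on C7: a tert-butyl group in the tert-butyl member, and in the 2-furyl member a furan ring attached through the carbon beside its oxygen. C7 stands on neither breaking bond; it is bonded to C11, an atom of C11-O2, and C10 links it to C6. In the benzene ring of each product, C10 lies between the carbon with the fluorine and the carbon with the group.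

Every barrier below is an electronic energy at B3LYP-D3(BJ)/def2-SVP; which barrier is the lower is said only for gaps over 1.0 kcal/mol; the energies in both media rest on the geometries optimised in the gas phase; both members' barriers are counted from the reactant at its lowest located minimum.

The tert-butyl member's barrier stands at 14.2 kcal/mol and the 2-furyl member's at 15.0 kcal/mol in the gas phase: the two lie 0.8 kcal/mol apart, too close to call.

For the tert-butyl member the barrier in a conductor-like polarizable continuum model of toluene is 13.6 kcal/mol, for the 2-furyl member it is 14.8 kcal/mol, a gap of 1.2 kcal/mol with the tert-butyl member as the lower.

The barriers move by -0.6 kcal/mol for the tert-butyl member and by -0.2 kcal/mol for the 2-furyl member between the gas phase and the conductor-like model of toluene; with its sign, as the 2-furyl member's barrier less the tert-butyl member's, the gap reads +0.8 kcal/mol and then +1.2 kcal/mol: a move of 0.4 kcal/mol.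

Taking the counted pairs of the class together, 329 pairs of 247 reactions, a single barrier moves by a median of 0.5 kcal/mol, the gap of a pair by a median of 0.2 kcal/mol, signs left aside; eight of ten gaps stay within 0.4 kcal/mol; where the gap is called in the gas phase, in 129 pairs, the order holds in the conductor-like model of toluene in 115, turns in none and is too close to call in 14; this pair is among those counted.

If a further pair of this class is in question, take the gap in the gas phase as the estimate of the gap in the conductor-like model of toluene, usually to within 0.4 kcal/mol; a single barrier is another matter: its median move, 0.5 kcal/mol, is at least twice the gap's, 0.2 kcal/mol; the 0.4 kcal/mol comes from the spread of the gaps' moves and says nothing of the error of the continuum model.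

With 0.4 kcal/mol, the move of this pair's gap lies within the allowance of 0.4 kcal/mol; too close to call in the gas phase, the pair's order is called in the conductor-like model of toluene: the tert-butyl member has the lower barrier.

How often such an estimate holds was counted on some computed cases of the class; for further cases it may hold less often.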